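How high is the barrier of the step `c1([C@@H]2C[C@]3([N:1]4CCCC4)C[C@@H](O)[C@H]2[C@@H](C3)c2ccccc2)ccccc1.[CH3:6][Br:3]>>[CH3:6][N+:1]1([C@]23C[C@@H](c4ccccc4)[C@@H]([C@H](O)C3)[C@@H](C2)c2ccccc2)CCCC1.[Br-:3]`, and what lengths do N1-C6 and C6-Br3 have at its transition state? The forecaster could see the structures, the bonds that change, the level and the medium; it could see no number of the calculation. In the substrate N1 is bonded to three carbons and bears no hydrogen, and C6 is the methyl carbon of the bromomethane, bonded to Br3. The bond N1-C6 forms and C6-Br3 breaks, giving a cationic nitrogen and a bromide ion. The drawing shows a halide displacement at carbon by a tertiary amine.

The forecaster expected the lone pair on N1 to attack C6 from the back, with bromide leaving from C6. It reasoned that two neutral partners becoming an ion pair would earn poor reward for the charge separation. It thought that the tied-back ring at N1 would help. It judged that the small methyl electrophile would limit the cost of the tertiary alkyl group on N1. It expected the two phenyl groups to stand too distant to block the approach. The forecaster expected the hydroxyl group to stabilise the departing bromide, and it thought that binding in the reactants would cancel some of that gain. It expected only a slight net lowering from that group. The forecaster concluded that C6-Br3 should be stretched beyond its normal length at the saddle point, and it expected N1-C6 to be fairly short there.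

The structures and energies were taken from OrbMol v2, a neural network potential. For every energy below, the zero is the two partners' complex, with gas-phase electronic energy, unless noted. The calculation returns a barrier that comes to 25.6 kcal/mol. The blind guess of 20.0 kcal/mol for the barrier came out 5.6 kcal/mol too low. A single starting conformer underlies the barrier.

Now the geometry and the two changing bonds. Here bond orders (Wiberg) and charges stem from GFN2-xTB. The saddle point shows an angle N1-C6-Br3 of 179° in the transition state. The same picture carries a bond order of 0.40 for N1-C6 in the transition structure and a bond order of 0.53 for C6-Br3.

For the forming bond, the product has N1-C6 measuring 1.50 Å at the path's end, and the saddle point has an N1-C6 length of 1.95 Å in the transition state. The forecast of 2.07 Å for N1-C6 lay 0.12 Å too long. The breaking bond comes next: the reactants show a C6-Br3 length of 1.94 Å at the reactant end, and the saddle point shows C6-Br3 measuring 2.49 Å at the saddle. The guess of 2.48 Å for C6-Br3 lay 0.01 Å too short. The potential mimics ωB97M-V in def2-TZVPD.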